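The forecaster had the structures to look at, the bonds that change, the level and the medium, and it could see no number from the calculation. The reaction as drawn is `N#Cc1cccc([C:9]#[N+:8][O-:7])c1.C[C:3]#[CH:1]>>C[c:3]1[c:9](-c2cccc(C#N)c2)[n:8][o:7][cH:1]1`.

As drawn, from left to right, this step is a 1,3-dipolar cycloaddition of a nitrile oxide to an alkyne. Partner A is `N#Cc1cccc([C:9]#[N+:8][O-:7])c1`, which bears O7, N8 and C9, and partner B is `[CH:1]#[C:3]C`, which bears C1 and C3.

Start with what the drawing shows. In partner A, C9 is bonded to an aryl ring and to N8, and N8 is bonded to O7. N8 carries the positive formal charge and O7 the negative one. The same aryl ring has a cyano group meta to the ring atom that bears C9. In partner B, C3 carries the methyl group, and C1 is the end of the triple bond that carries the hydrogen. On the right of the arrow, C9-C3 and O7-C1 are the two new bonds, so a five-membered ring closes through C1, C3, C9, N8 and O7. The methyl group stays on C3, beside the carbon that holds the aryl ring, and C1 keeps its hydrogen next to O7.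

From these structures the forecaster reasoned that the cyano group would make the dipole a slightly better electrophile toward the alkyne. It thought the alkyne would bring only weak activation of its own. The forecaster argued that counting from the separated molecules would add an entropic cost on top of the electronic barrier. The forecaster expected C9-C3 to be the shorter new bond because it judged C9 the end of the dipole with the larger orbital coefficient and, probably mistakenly, C3 the more nucleophilic alkyne carbon, which in propyne is normally the terminal C1. O7-C1 should stand clearly longer at the transition state. It concluded that the transition state would be early because it pictured both bonds still well stretched and a strongly exergonic outcome.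

Now the optimised saddle point, and two things to check there: the length of each new bond and how much bonding has built up. For the carbon-carbon contact the structure has C9-C3 at 2.25 Å at the transition state. The forecast of 2.20 Å for C9-C3 turned out 0.05 Å too short, which counts as a hit. The carbon-oxygen contact comes in with O7-C1 at 2.27 Å. The forecast of 2.50 Å for O7-C1 turned out 0.23 Å too long. For comparison, the finished ring carries C9-C3 at 1.44 Å at the product end of the path and O7-C1 at 1.34 Å.

A second ruler comes from the electrons: bond orders are Wiberg bond orders in the IAO basis and charges are IAO charges, at B3LYP-D3(BJ)/def2-SVP. The two new contacts show a bond order of 0.26 for C9-C3 at the transition state and a bond order of 0.22 for O7-C1. The bonds already present in the partners show a bond order of 1.42 for N8-O7, a bond order of 2.08 for C9-N8 and a bond order of 2.59 for C3-C1. C9-C3 and O7-C1 are about equally far along at the transition state. C9-C3 has covered 22% of the way to its product bond order at the transition state, and O7-C1 has covered 19% of the way to its product bond order. On average the two forming bonds stand at 20% of their change in bond order. The blind forecast that the transition state would be early holds: the saddle point is early. Along the path the bonds change in one stage.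

What does it cost to reach this structure? Here the level is ωB97M-V/def2-TZVP//B3LYP-D3(BJ)/def2-SVP in the gas phase, energies are told in free energy (low modes after Grimme, 1 atm) and a barrier is measured from the separated molecules, save where something else is named. Between the two ends of the step stands a -64.9 kcal/mol reaction energy between the separate, relaxed molecules of the two sides, in free energy (low modes after Grimme, 1 atm) at ωB97M-V/def2-TZVP//B3LYP-D3(BJ)/def2-SVP in the gas phase. For the climb, begin with the change of shape in each partner. The electronic distortion energy of partner A at B3LYP-D3(BJ)/def2-SVP in the gas phase, 19.2 kcal/mol, is larger than that of partner B, 7.3 kcal/mol. The two bent partners then meet with an electronic interaction energy of -13.5 kcal/mol between the two distorted partners at the transition state at B3LYP-D3(BJ)/def2-SVP in the gas phase. The saddle point itself stands at a 12.9 kcal/mol barrier above the separated molecules, in electronic energy at B3LYP-D3(BJ)/def2-SVP in the gas phase.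

Next question: the medium. At B3LYP-D3(BJ)/def2-SVP, in electronic energy, the SMD (solvation model based on density) continuum model of acetonitrile in place of the gas phase raises the barrier, counted from the separated molecules, by 2.1 kcal/mol. At B3LYP-D3(BJ)/def2-SVP, in electronic energy, the SMD (solvation model based on density) continuum model of toluene in place of the gas phase raises the barrier, counted from the separated molecules, by 1.9 kcal/mol.

Back in the gas phase, with free energy and the range of methods, on the geometries optimised at B3LYP-D3(BJ)/def2-SVP, the saddle point's and those of the minima on both sides, the barrier in free energy (low modes after Grimme, 1 atm) above the separated molecules in the gas phase comes to 25.3 kcal/mol at B3LYP-D3(BJ)/def2-SVP, 29.8 kcal/mol at B3LYP/6-31G(d), 23.2 kcal/mol at B3LYP-D3(BJ)/6-31G(d), 27.5 kcal/mol at B3LYP-D3(BJ)/def2-TZVP and 29.1 kcal/mol at ωB97M-V/def2-TZVP. The blind forecast of 24.0 kcal/mol for the barrier in free energy (low modes after Grimme, 1 atm) above the separated molecules at ωB97M-V/def2-TZVP//B3LYP-D3(BJ)/def2-SVP in the gas phase turned out 5.1 kcal/mol too low.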